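We start from the reaction as drawn: `[H]/N=C(\C)[N@H+:1]([C:3]#C)[CH2-:2]>>[H]/N=C(\C)[NH:1][CH2:2][C:3]#C`. Of the bond from the charged nitrogen to the ethynyl carbon and the bond from the anionic methylene carbon to that same ethynyl carbon, which has come furthest at the transition state?

On the left we have an acetamidine whose amino nitrogen is drawn as an ammonium centre, holding a hydrogen, an ethynyl group and an anionic methylene group. On the right the ethynyl group sits on that methylene carbon, and a neutral propargyl amidine results. C2-C3 forms and N1-C3 breaks.

Reactant end of the path, transition state, product end: in that order, the Wiberg orders (IAO basis, at B3LYP-D3(BJ)/def2-SVP) of the bonds that change: C2-C3 0.01, 0.31, 1.04; N1-C3 1.04, 0.99, 0.03.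

C2-C3 joins the methylene carbon to the inner carbon of the ethynyl group, N1-C3 ties that alkyne carbon to the ammonium nitrogen, and of the bonds that form or break, C2-C3, which forms, has come furthest at the transition state, 29% of its change in bond order, and N1-C3, which breaks, least, 5%. Over the bonds that form or break (C2-C3 and N1-C3) the synchronicity at the transition state comes to 0.29; at 1 all of them would have gone through the same share of their change in bond order. In the mode that belongs to the single imaginary frequency of 463i cm-1 at the transition state, C2-C3 has the largest share of the stretching of the two forming and breaking bonds: 99%.

Again reactant end, transition state, product end of the path: the labelled atoms' IAO charges, at B3LYP-D3(BJ)/def2-SVP, in e: C2 -0.62, -0.50, -0.15; C3 0.06, 0.03, -0.05; N1 -0.06, -0.07, -0.34.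

C2 is the methylene carbon drawn with the formal negative charge, bonded to the nitrogen that is drawn positive, and among the labelled atoms C2 has become more positive by 0.12 e on the way to the transition state, more than any other. Of the whole shift in charge on the labelled atoms the larger part lies after the transition state.

For the passage of the ethynyl group from nitrogen to the methylene carbon, the calculation gives a barrier in electronic energy above the minimum at the reactant end of the path at ωB97M-V/def2-TZVP//B3LYP-D3(BJ)/def2-SVP in the gas phase that comes to 11.0 kcal/mol.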